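`C[c:3]1[n:5][n:11][cH:10][n:4][n:2]1.C/[CH:6]=[CH:7]/[N+](=O)[O-]>>C[C@@:3]12[N:5]=[N:11][C@@H:10]([N:4]=[N:2]1)[C@@H:6](C)[C@@H:7]2[N+](=O)[O-]`

`C[c:3]1[n:5][n:11][cH:10][n:4][n:2]1.C/[CH:7]=[CH:6]/C>>C[C@@:3]12[N:5]=[N:11][C@@H:10]([N:4]=[N:2]1)[C@@H:6](C)[C@@H:7]2C`

Taken from left to right as drawn, each of the two reactions is a Diels-Alder reaction of an azine with an alkene or allene.

The nitro member and the methyl member have the same azine on the left-hand side, a six-membered ring of four nitrogen atoms and two carbon atoms with one methyl group on a ring carbon. Around the ring the atoms run C3, N5, N11, C10, N4, N2, and that methyl group stands on C3. The second molecule on the left-hand side of each member is an alkene with the double bond C7-C6 and a methyl group on C6. The right-hand side of each member is one bicyclic molecule with C3 and C10 as bridgeheads. Two bonds form, C3-C7 and C10-C6, and no bond breaks as drawn. C7-C6 drops to a single bond. N2-N4 and N5-N11 rise to double bonds, while C3-N2, C3-N5, N4-C10 and N11-C10 drop to single bonds. The one group that changes is the group on C7: the nitro member carries a nitro group there, bonded through its nitrogen, and the methyl member carries a methyl group. On both sides of each member this group stands directly on C7, an atom that gains the new bond to C3.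

Either member's reaction energy is a difference between the separate, relaxed molecules of the two sides: right-hand side less left-hand side; a difference of 1.0 kcal/mol or less is too close to call; above that, the lower reaction energy is the more negative or less positive one; the four reaction energies are electronic energies, computed at B3LYP-D3(BJ)/def2-SVP; the same structures, those optimised in the gas phase, are used in both media.

In the gas phase, -18.1 kcal/mol is computed as the reaction energy of the nitro member, -21.5 kcal/mol as that of the methyl member; the methyl member's reaction energy is the lower of the two, by 3.4 kcal/mol.

The nitro member's reaction energy in a conductor-like polarizable continuum model of acetonitrile amounts to -15.5 kcal/mol, the methyl member's to -21.2 kcal/mol: a difference of 5.7 kcal/mol, and the methyl member lies lower.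

On paper, the methyl member's reaction forwards and the nitro member's backwards add up to an exchange, whose energy is the methyl member's reaction energy less the nitro member's.

From the gas phase to the conductor-like model of acetonitrile, +2.6 kcal/mol is the shift of the nitro member's reaction energy and +0.3 kcal/mol that of the methyl member's; the difference reads -3.4 kcal/mol in the gas phase and -5.7 kcal/mol in the conductor-like model of acetonitrile and so changes by 2.3 kcal/mol.

Within the class (319 counted pairs from 277 reactions), this change of medium shifts a reaction energy by 1.5 kcal/mol and the difference within a pair by 0.7 kcal/mol, median sizes; in eight pairs out of ten the difference changes by at most 1.3 kcal/mol; of 233 pairs with a lower member in the gas phase, that member is still the lower in the conductor-like model of acetonitrile in 207, the other one in none, and the call is too close in 26; this pair is one of the pairs counted for the class.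

In the case of one more pair from this class, the difference in the gas phase serves as the estimate in the conductor-like model of acetonitrile, to within 1.3 kcal/mol eight times out of ten; of the 233 ranked pairs the ranking survives in 207; one reaction energy alone shifts by 1.5 kcal/mol in the median, at least double the 0.7 kcal/mol of a difference; the counts compare one setting with the other and give no verdict on the continuum model.

Carried over unchanged, this pair's difference would be off by 2.3 kcal/mol, outside the 1.3 kcal/mol allowed; the ranking is the same both times: the methyl member lies lower in the gas phase and in the conductor-like model of acetonitrile.

How often such an estimate holds was counted on some computed cases of the class; for further cases it may hold less often.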